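Look at what sits around the reacting atoms in `O=c1o[cH:3][c:7](C(F)(F)F)[cH:6][cH:8]1.C[C:9]#[C:1]C=O>>C[C:9]1=[C:1](C=O)[C@H:8]2C(=O)O[C@@H:3]1[C:7](C(F)(F)F)=[CH:6]2`. On the ring, C3 is bonded to the ring oxygen and to C7, and C7 carries the trifluoromethyl group. C8 stands next to the carbonyl carbon of the ring. On the alkyne, C9 bears the methyl group and C1 bears the aldehyde group. Two bonds form, C8-C1 and C3-C9. In the drawn product C6-C7 rises to a double bond, C8-C6 and C7-C3 drop to single bonds, and C1-C9 drops from a triple to a double bond. The step drawn here, read from left to right, is a Diels-Alder reaction of a 2-pyrone with an alkyne.

What might you expect from the structures alone? The forecaster reasoned, mistakenly, that the aldehyde group would make C1 the electrophilic end of the alkyne, and that the methyl group would make C9 the nucleophilic end; in fact the aldehyde group makes the far carbon, C9, the electrophilic end. The forecaster reasoned that C8 would be the electron-richer terminus of the ring, and that C3 would be the poorer one. From its premises the forecaster expected C8 to pair with C1, so C8-C1 would change ahead of C3-C9. It expected one transition state and one stage along the path. The forecaster reasoned that the trifluoromethyl group would lower the reactivity of the ring as a diene, and that the aldehyde group would activate the alkyne only moderately. The forecaster guessed a figure for the barrier from these two effects. The forecaster pictured both forming bonds as still long at the transition state, and it concluded that the transition state would be central.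

Before you go on, note that what follows is electronic energy at B3LYP-D3(BJ)/def2-SVP in the gas phase wherever nothing else is named, with each barrier counted from the complex of the two partners. Bond orders are Wiberg bond orders in the IAO basis.

Where does the transition state lie? The transition state lies at 37% of the stretch of the path in which the bonds change. Now watch C8-C1 and C3-C9 at that point: 37% into the stretch of the path in which the bonds change, the electronic energy at B3LYP-D3(BJ)/def2-SVP in the gas phase stands at 25.6 kcal/mol above the complex of the two partners; C8-C1 is 2.38 Å long (bond order 0.26), C3-C9 is 2.09 Å long (0.40). On its position, the blind forecast that the transition state would be central does not hold: the two forming bonds have made 34% of their change in bond order at the transition state, on average: by that measure (under 40% early, over 60% late) it is early; where it lies on the way, in per cent of the stretch, is another measure.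

How high is the climb? The calculation gives a barrier of 27.9 kcal/mol in electronic energy above the complex of the two partners at ωB97M-V/def2-TZVP//B3LYP-D3(BJ)/def2-SVP in the gas phase. The path's own figure is a barrier of 25.6 kcal/mol in electronic energy above the complex of the two partners at B3LYP-D3(BJ)/def2-SVP in the gas phase. The blind forecast of 22.0 kcal/mol for the barrier in electronic energy above the complex of the two partners at B3LYP-D3(BJ)/def2-SVP in the gas phase lies 3.6 kcal/mol under the calculated value.

As to the sequence, the blind forecast that C8-C1 would change before C3-C9 along the path has the numbers leaning against it: they put C3-C9 ahead, though not by enough on every measure for a firm call. The forecast that the path would run in one stage holds: the path has a single stage.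

Look once more at C8-C1 and C3-C9: 100% into the stretch of the path in which the bonds change, the electronic energy at B3LYP-D3(BJ)/def2-SVP in the gas phase stands at 14.3 kcal/mol below the complex of the two partners; C8-C1 is 1.60 Å long (bond order 0.90), C3-C9 is 1.55 Å long (0.94). At 100% of that stretch the path is not yet at its end: the energy there lies 18.4 kcal/mol above the minimum at the product end of the path. The calculation arrives at a reaction energy of -32.7 kcal/mol in electronic energy between the minima at the two ends of the path at B3LYP-D3(BJ)/def2-SVP in the gas phase.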